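The groups at the reacting atoms stand in the drawing: `[F:5][C:7][F:9].CO[C:4]#[C:3]C(F)(F)F>>CO[C:4]1=[C:3](C(F)(F)F)[C:7]1([F:5])[F:9]`. As drawn, from left to right, this step is an addition of a singlet carbene to an alkyne (a cyclopropene forms). The carbene `[F:5][C:7][F:9]` has a single carbon, C7, which carries the two fluorine atoms F5 and F9 and nothing else. The alkyne `CO[C:4]#[C:3]C(F)(F)F` has two different ends. C4, one carbon of the triple bond, carries a methoxy group through its oxygen, and C3, the other, carries a trifluoromethyl group. Neither alkyne carbon bears a hydrogen. The two reactants combine one to one, and no atom is lost. C7-C4 and C7-C3 form as two new bonds, both at the carbene carbon. C4-C3 is a triple bond in the alkyne and a double bond in the product `CO[C:4]1=[C:3](C(F)(F)F)[C:7]1([F:5])[F:9]`. C7, C4 and C3 make up a ring of three carbons. Within that ring, C7 has four single bonds, two to its ring neighbours and two to fluorine, while C4 and C3 share the ring's double bond. Each barrier stands above the separated molecules; barriers are told in electronic energy, at B3LYP-D3(BJ)/def2-SVP; every structure stays as optimised in the gas phase; a solvent model changes the energy alone. This step has a barrier of 2.6 kcal/mol in the gas phase and one of 4.6 kcal/mol in a conductor-like polarizable continuum model of acetonitrile: the change of medium shifts the barrier by +2.0 kcal/mol. Among the steps counted for the class, 112 in all, the barrier shifts by a median of +1.3 kcal/mol, in eight of ten steps by +0.8 kcal/mol to +1.7 kcal/mol; this step is one of the counted; it lies above that span. With a further step of the class in view, the barrier in the conductor-like model of acetonitrile is estimated as the one in the gas phase plus 1.3 kcal/mol, plus or minus 0.5 kcal/mol, the farthest that the span runs from its median; the margin speaks of the shift alone and leaves open whether the continuum model is right. On the present step 2.6 kcal/mol plus 1.3 kcal/mol comes out at 3.9 kcal/mol; the barrier computed in the conductor-like model of acetonitrile is 4.6 kcal/mol; the two lie 0.7 kcal/mol apart, outside the margin; with nothing added the gap would be 2.0 kcal/mol.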